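Notes on this step: `O[CH:3][c:8]1cccc(OCc2ccc3ccccc3n2)c1.COC(=O)[CH:2]=[CH2:4]>>COC(=O)[CH:2][CH2:4][C@@H:3](O)[c:8]1cccc(OCc2ccc3ccccc3n2)c1`.

The forecaster's opening thought was that a neutral radical centred on C3 would attack the unsubstituted terminal carbon C4, and that the unpaired electron would move onto C2 beside the ester group. The drawing shows an attack of a carbon radical on an alkene that bears an acceptor group. In the drawing C3 carries the hydroxyl group and the aryl ring through C8, while C2 carries the ester group.

The forecaster expected the radical to be strongly delocalised into the aryl ring, which should make it fairly unreactive. It reasoned that the addition would give up that benzylic stabilisation, so the driving force should be reduced. The hydroxyl group on C3 should make the radical nucleophilic, and the ester group should make C4 electron poor. The forecaster expected charge to flow from the radical to the acrylate at the transition state, and it reasoned that this polar help would bring the barrier below that of a plain benzyl radical. The forecaster judged that the meta ether substituent and the remote quinolinylmethyl group would do little to the intrinsic barrier. The large aromatic surface might bind the two partners before reaction, and a contact from the hydroxyl group to the carbonyl oxygen might add to that. The forecaster reasoned that this binding would raise the barrier somewhat, and it expected part of the contact to persist at the transition state, which would make the penalty only partial. From all this the forecaster inferred a single figure for the barrier. The forecaster pictured a stabilised radical meeting an activated alkene, and it expected the step to be only moderately exothermic. It reasoned that such a step should have an early to central transition state, with a forming C3-C4 bond of a length typical for that pairing.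

Now energies: the measure is gas-phase electronic energy, from the partners' complex. Geometries and energies were obtained with OrbMol v2, which is a neural network potential.

The step needs a 10.3 kcal/mol barrier. The blind forecast of 10.0 kcal/mol for the barrier came out 0.3 kcal/mol too low. For the overall step, the computation yields a reaction energy of -10.5 kcal/mol from one end of the path to the other. The start is one located arrangement of the partners, in one conformer, which need not be the lowest.

Now the geometry. As drawn, C4-C2 becomes single, and C3-C8 is single on both sides. The calculation opens with C4-C2 of length 1.32 Å at the path's reactant end and C3-C8 measuring 1.40 Å at the reactant end. Next come C4-C2 measuring 1.37 Å in the transition structure and C3-C8 measuring 1.45 Å at the saddle. Then come C4-C2 measuring 1.48 Å at the product end and C3-C8 measuring 1.52 Å at the end of the path.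

The bond that forms as drawn is C3-C4. The product has C3-C4 at 1.55 Å at the end of the path. The computed saddle point shows a C3-C4 separation of 2.15 Å at the transition state. The guess of 2.27 Å for C3-C4 was 0.12 Å too long. The potential was built to copy ωB97M-V/def2-TZVPD.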